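Bonds in `[H]/[N:6]=[C:8](\C)C[CH:9](O)[CH:2](C)[NH2:7]>>C[C:8]1([NH2:6])C[CH:9]1O.[H]/[N:7]=[CH:2]\C`: C9-C8 forms, N6-H7 forms, C9-C2 breaks, N7-H7 breaks. Beside those four, C8-N6 drops to a single bond and C2-N7 rises to a double bond. Reading the reactant `[H]/[N:6]=[C:8](\C)C[CH:9](O)[CH:2](C)[NH2:7]` along its chain: C8 carries the double bond to N6, a methyl group and a methylene link to C9; C9 carries the hydroxyl group and is joined to C2; C2 carries a methyl group and N7. H7 is one of the two hydrogens on N7, and it ends up on N6. C9 keeps the methylene link while it changes partner from C2 to C8, so C8, the methylene carbon and C9 close a three-membered ring in `C[C:8]1([NH2:6])C[CH:9]1O`, with an amino group on C8 and the hydroxyl group still on C9. C2 and N7 leave as `[H]/[N:7]=[CH:2]\C`. At the saddle point the reacting atoms form a ring of six atoms: C8, C9, C2, N7, H7 and N6.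

The saddle point and the minima on both sides were optimised at B3LYP-D3(BJ)/def2-SVP in the gas phase, and that is the geometry's own level. B3LYP/def2-SVP and M06-2X/def2-TZVP enter as single points on those same geometries. What does this step cost at each of the three levels? How far apart do the levels put the barrier? And what stands between the two ends of the path?

Barriers are counted from the minimum at the reactant end of the path; unless something else is named they are given in electronic energy, in the gas phase, at B3LYP-D3(BJ)/def2-SVP. Shifts come ahead of barriers in these notes. Start with the single point that keeps the basis set of the geometry's level. Going from B3LYP-D3(BJ)/def2-SVP to B3LYP/def2-SVP//B3LYP-D3(BJ)/def2-SVP, in electronic energy in the gas phase, raises the barrier, counted from the minimum at the reactant end of the path, by 1.1 kcal/mol. The other single point changes functional and basis set alike. Going from B3LYP-D3(BJ)/def2-SVP to M06-2X/def2-TZVP//B3LYP-D3(BJ)/def2-SVP, in electronic energy in the gas phase, raises the barrier, counted from the minimum at the reactant end of the path, by 9.2 kcal/mol.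

Now the barriers themselves, with the geometry's own level at the head. On the geometries optimised at B3LYP-D3(BJ)/def2-SVP, the saddle point's and those of the minima on both sides, the barrier in electronic energy above the minimum at the reactant end of the path in the gas phase comes to 70.1 kcal/mol at B3LYP-D3(BJ)/def2-SVP, 71.2 kcal/mol at B3LYP/def2-SVP and 79.3 kcal/mol at M06-2X/def2-TZVP.

On the drawn side, one molecule goes to two, one of them holding the new three-membered ring. Now the other end of the path, in the same order of levels. The step carries a reaction energy in electronic energy between the minima at the two ends of the path at B3LYP-D3(BJ)/def2-SVP in the gas phase that comes to 33.4 kcal/mol. Next comes a reaction energy in electronic energy between the minima at the two ends of the path at B3LYP/def2-SVP//B3LYP-D3(BJ)/def2-SVP in the gas phase that comes to 31.5 kcal/mol. Last stands a reaction energy in electronic energy between the minima at the two ends of the path at M06-2X/def2-TZVP//B3LYP-D3(BJ)/def2-SVP in the gas phase that comes to 31.8 kcal/mol.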